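Picture what the forecaster had in front of it: the drawn structures, the list of bonds that change, and the question. It had no geometry, no energy and no bond order. The reaction is `N=[C:3]=[CH:6][CH2:5][O:2][CH3:8]>>[H]/N=[CH:3]\[CH:6]=[CH2:5].[O:2]=[CH2:8]`. You can read the bookkeeping off the drawing yourself. The reactant `[CH3:8][O:2][CH2:5][CH:6]=[C:3]=N` carries a methoxy group on C5, and C5 is bonded to C6, which is doubly bonded to C3. Between reactant and products, C3-H8 forms, C8-H8 breaks and C5-O2 breaks. C8-O2 rises to a double bond, C5-C6 rises to a double bond, and C6-C3 drops to a single bond. How many atoms take part? Six, and they close a ring at the saddle point. The products are `[H]/N=C\C=C` and `C=O`.

Now the reasoning. The forecaster thought that C3 would accept a hydrogen readily. It reasoned that the product would profit from conjugation between the imine and the new alkene. The forecaster argued that both points should ease the fragmentation. Against that, it reasoned that cleaving a carbon-oxygen single bond and a methyl carbon-hydrogen bond would cost real energy, and that the ring would have to accommodate a cumulene. The forecaster concluded that these opposing effects should fix the height of the barrier it named.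

What about the geometry? The forecaster expected the hydrogen to sit roughly in the middle of its transfer. It thought that C8-H8 should be stretched, and that C3-H8 should still be the longer of the two contacts. The forecaster judged that the transition state would be central.

Turn to the calculation, geometry before energy. At the saddle point the calculation gives C3-H8 at 1.39 Å and C8-H8 at 1.32 Å and C5-O2 at 1.94 Å at the transition state. Which of the two contacts to the hydrogen is the tighter one? The calculation finds that C8-H8 at the transition state, 1.32 Å, is shorter than C3-H8, 1.39 Å.

Lengths are one measure; bond orders are another, and you need a definition for them: charges are IAO charges and bond orders are Wiberg bond orders in the IAO basis, at B3LYP-D3(BJ)/def2-SVP on the data set's geometries. On how much of its change each bond shows at the saddle point: C3-H8 has made 44% of its change in bond order at the transition state, and C8-H8 has made 47% of its change in bond order. For the carbon-oxygen bond the calculation finds that C5-O2 has made 56% of its change in bond order. For the two bonds to the hydrogen, C8-H8 and C3-H8 are about equally far along at the transition state. Averaged over all three, the three forming and breaking bonds have made 49% of their change in bond order on average at the transition state. The bonds of the ring that are kept show up as well: the calculation gives a C8-O2 bond order of 1.36 and a C5-C6 bond order of 1.46, along with a C6-C3 bond order of 1.30.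

Now you need energies, and a convention for them: energies are given in electronic energy at B3LYP-D3/TZVP in the gas phase, unless something else is named, and a barrier is counted from the reactant as the data set optimised it on its own. The energies are the RGD1 data set's own, at B3LYP-D3/TZVP; the set assigned the saddle point to this reaction with a trained classifier and reports no path followed from it at a DFT level; bond orders and charges are ours, at B3LYP-D3(BJ)/def2-SVP on the data set's geometries. How high is the climb? The calculation gives a barrier of 44.7 kcal/mol in electronic energy at B3LYP-D3/TZVP in the gas phase (above the reactant as the data set optimised it on its own). And how do the two sides compare? The calculation gives a reaction energy of 0.4 kcal/mol in electronic energy at B3LYP-D3/TZVP in the gas phase (between the molecules of the two sides, each as the data set optimised it on its own). For the way back, it gives a 44.2 kcal/mol reverse barrier in electronic energy at B3LYP-D3/TZVP in the gas phase (above the separate products, each as the data set optimised it on its own).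

That leaves the verdicts, item by item. On the forming bond to the hydrogen: the blind forecast of 1.45 Å for C3-H8 at the transition state came out 0.06 Å too long, which counts as a hit. On the breaking bond to the hydrogen: the forecast of 1.30 Å for C8-H8 came out 0.02 Å too short, which counts as a hit. On the look of the saddle point: the blind forecast that the transition state would be central holds: this is a central transition state. On the height: the blind forecast of 38.0 kcal/mol for the barrier in electronic energy at B3LYP-D3/TZVP in the gas phase (above the reactant as the data set optimised it on its own) came out 6.7 kcal/mol too low.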